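`C[C:3]1=[CH:11][C@@H:6]2[C:9](=O)[O:8][C@H:2]1[CH:4]=[C:5]2c1ccc([N+](=O)[O-])cc1`

Reading outward from the bridgeheads, C2 has C3 as a neighbour, which carries a methyl group, and C6 has C5 as a neighbour, which carries a para-nitrophenyl group: `C[C:3]1=[CH:11][C@@H:6]2[C:9](=O)[O:8][C@H:2]1[CH:4]=[C:5]2c1ccc([N+](=O)[O-])cc1>>C[c:3]1[cH:11][cH:6][c:5](-c2ccc([N+](=O)[O-])cc2)[cH:4][cH:2]1.O=[C:9]=[O:8]`. The step drawn here, read from left to right, is a retro-Diels-Alder loss of carbon dioxide from the bicyclic adduct of a 2-pyrone and an alkyne. Each bridgehead in the reactant bears one hydrogen; C2 also bears the ring oxygen O8, and C6 bears the carbonyl carbon C9. Three bridges of two atoms each run between C2 and C6: C3 and C11, joined by a double bond; C4 and C5, joined by a double bond; and the lactone link of O8 and C9, with C9 carrying its carbonyl oxygen. C11 and C4 each bear one hydrogen. The two carbon bridges and the bridgeheads make up a six-membered carbocycle, and the lactone link spans it from C2 to C6. Two bonds break in this step: C6-C9 and C2-O8. The lactone link leaves as carbon dioxide, in which O8-C9 rises to a double bond. The other product is a biphenyl: the six-membered carbocycle is now a benzene ring, in which C6-C11, C6-C5, C3-C2 and C2-C4 gain double-bond character, and C2 and C6 each bear a hydrogen as their one substituent. Barriers from the reactant at its lowest located minimum, in electronic energy, in the gas phase, on geometries optimised at B3LYP-D3(BJ)/def2-SVP. 19.5 kcal/mol at M06-2X/def2-TZVP, 18.9 kcal/mol at ωB97M-V/def2-TZVP: this step's barrier moves by -0.6 kcal/mol between the two. That move has a median of -0.4 kcal/mol in its class (357 steps computed alike) and runs from -0.7 kcal/mol to -0.1 kcal/mol in eight of ten: this step lies inside that span. What carries over to a next step computed alike is the barrier at M06-2X/def2-TZVP plus the class's median, with an allowance of 0.3 kcal/mol, as an estimate of the barrier at ωB97M-V/def2-TZVP: it held in eight of ten or more of these steps. With nothing added this step's barriers at M06-2X/def2-TZVP and at ωB97M-V/def2-TZVP lie 0.6 kcal/mol apart; with the median added the sum reads 19.1 kcal/mol and misses by 0.2 kcal/mol: within the allowance. This step is one of the 357 steps counted.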